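In the nitrile oxide `N#C[C:6]#[N+:5][O-:2]`, a cyano group sits on C6. C6 is joined by a triple bond to N5, which carries a formal positive charge, and N5 is bonded to O2, which carries a formal negative charge. In the second molecule, `CO[C:3]1=[CH:8]CCC1=O`, the double bond C3-C8 lies in a five-membered ring. C3 carries a methoxy group and is bonded to the ketone carbon of the ring, while C8 carries one hydrogen and is bonded to a ring methylene.

The two ends of the chain C6, N5, O2 can meet the two ends of C3-C8 in two ways. Path 1 joins C6 to C3 and O2 to C8, so C6-C3 and O2-C8 form: `N#C[C:6]#[N+:5][O-:2].CO[C:3]1=[CH:8]CCC1=O>>CO[C@:3]12C(=O)CC[C@H:8]1[O:2][N:5]=[C:6]2C#N`. Path 2 joins C6 to C8 and O2 to C3, so C6-C8 and O2-C3 form: `N#C[C:6]#[N+:5][O-:2].CO[C:3]1=[CH:8]CCC1=O>>CO[C@@:3]12C(=O)CC[C@@H:8]1[C:6](C#N)=[N:5][O:2]2`. C3-C8 drops to a single bond on both paths, and C6-N5 is drawn as a double bond in both products. At the transition state of each path the reacting atoms form a ring of five atoms. The products differ in what C3 ends up holding. On path 1, C3 bears the methoxy oxygen and a new bond to the carbon C6. On path 2, C3 bears two oxygens, the methoxy oxygen and O2, and the hydrogen-bearing C8 takes the bond to C6.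

The forecaster reasoned that the cyano group on C6 would pull electron density out of the dipole. It reasoned that the dipole would then accept density from the alkene. C6 was expected to seek the alkene carbon with the most electron density, and O2 was expected to take the other end. The methoxy group should place the largest share of the filled orbital on C8. The forecaster inferred that the electronic match would pair C6 with C8 and O2 with C3, the pairing of path 2. The forecaster argued that a bond from C6 to C3 would suffer next to the ring carbonyl on path 1. The slender oxygen end should reach C3 at small cost, and the carbon end should reach C8 at small cost too. Bond formation at C8 was thought to let C3 build positive charge that the methoxy group would support. The forecaster expected that path 2 would have the lower barrier, and it guessed a figure for the gap.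

What follows is electronic energy at ωB97M-V/def2-TZVP on geometries from B3LYP-D3(BJ)/def2-SVP in the gas phase wherever nothing else is named, with each barrier counted from the separated molecules. The blind forecast that path 2 would have the lower barrier holds: the barrier in electronic energy above the separated molecules at ωB97M-V/def2-TZVP//B3LYP-D3(BJ)/def2-SVP in the gas phase on path 2, 11.1 kcal/mol, is lower than that on path 1, 16.5 kcal/mol. On the size of the gap, the blind forecast of 4.0 kcal/mol for the gap by which path 2 would lie below the other, both barriers taken in electronic energy above the separated molecules at ωB97M-V/def2-TZVP//B3LYP-D3(BJ)/def2-SVP in the gas phase, came out 1.4 kcal/mol too small, which counts as a hit. Path 2 is favoured over path 1, of the paths computed, and the barrier in electronic energy above the separated molecules at ωB97M-V/def2-TZVP//B3LYP-D3(BJ)/def2-SVP in the gas phase of path 2 lies 5.4 kcal/mol below that of path 1. For comparison, the barrier in electronic energy above the separated molecules at B3LYP-D3(BJ)/def2-SVP in the gas phase on path 1, 11.5 kcal/mol, is higher than that on path 2, 5.2 kcal/mol. On the product side, the reaction energy in electronic energy between the separate, relaxed molecules of the two sides at ωB97M-V/def2-TZVP//B3LYP-D3(BJ)/def2-SVP in the gas phase on path 1, -42.0 kcal/mol, is higher than that on path 2, -48.9 kcal/mol.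

What sets the two transition states apart? Bond orders are Wiberg bond orders in the IAO basis and charges are IAO charges, at B3LYP-D3(BJ)/def2-SVP. The transition state is early in both paths. How far have the new bonds come? In the calculation, the mean share of their change in bond order that the two forming bonds have made at the transition state of path 2, 19%, is smaller than that at the transition state of path 1, 28%. How evenly do they share that change? Here the synchronicity at the transition state of path 1, 0.92, is larger than that at the transition state of path 2, 0.58. Bond by bond, O2-C8 and C6-C3 are about equally far along at the transition state of path 1, while C6-C8 is further along than O2-C3 at the transition state of path 2. The atoms of the nitrile oxide come next. At the carbon end, the charge on C6 at the transition state of path 1, -0.05 e, is more negative than that at the transition state of path 2, -0.01 e. At the oxygen end, the charge on O2 at the transition state of path 2, -0.30 e, is more negative than that at the transition state of path 1, -0.25 e. Does the charge on O2 at the transition state go with the barrier in this pair?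

In this pair the lower barrier in electronic energy above the separated molecules at ωB97M-V/def2-TZVP//B3LYP-D3(BJ)/def2-SVP in the gas phase goes with the more negative charge on O2 at the transition state.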